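The reactant `C=[C:4]([CH:6]=O)[C:1](=O)[OH:9]` carries two carbonyl groups on one alkene carbon. C4 is the substituted end of a terminal double bond; it bears the formyl group, whose carbon is C6, and the carboxyl group, whose carbon is C1. The hydroxyl oxygen O9 sits on C1. The products are `C=[C:4]=[C:1]=O` and `O=[CH:6][OH:9]`, so the hydroxyl group must pass from one carbon to the other. C6-O9 forms. C4-C6 breaks, and C1-O9 breaks. The reacting atoms C1, C4, C6 and O9 make up a ring of four atoms.

From the structures alone, a forecaster expected the hydroxyl oxygen to act as a nucleophile toward the formyl carbon. The forecaster reasoned that the new carbon-oxygen bond would therefore develop ahead of the carbon-carbon cleavage. It reasoned that this cleavage would be the expensive part, so the transition state should come late. Association followed by cleavage should, in the forecaster's view, give the path two stages. For the barrier, the forecaster thought of an unfavourable four-centre rearrangement, and it expected the cost of making a cumulene to come on top.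

Two conventions are needed for following the path. For the energies, what follows is electronic energy at B3LYP-D3(BJ)/def2-SVP in the gas phase wherever nothing else is named, with each barrier counted from the minimum at the reactant end of the path. For the bonds, by bond order is meant the Wiberg bond order in the IAO basis, by charge the IAO charge.

The place to look near the reactant end is the gap between O9 and C6, alongside the two bonds that are to be given up: at 25% of the stretch of the path in which the bonds change the electronic energy at B3LYP-D3(BJ)/def2-SVP in the gas phase is 22.8 kcal/mol above the minimum at the reactant end of the path, with C6-O9 at 2.45 Å (bond order 0.03), C4-C6 at 1.51 Å (0.97), C1-O9 at 1.38 Å (1.01).

Where does the top of the path lie? In the calculation, the transition state lies at 70% of the stretch of the path in which the bonds change. On that position, the blind forecast that the transition state would be late does not hold: judged by how far the bond changes have come, the transition state is central. The climb to this point comes out in the calculation as a barrier of 75.9 kcal/mol in electronic energy above the minimum at the reactant end of the path at B3LYP-D3(BJ)/def2-SVP in the gas phase. On the same geometry the calculation gives a barrier of 75.0 kcal/mol in electronic energy above the minimum at the reactant end of the path at ωB97M-V/def2-TZVP//B3LYP-D3(BJ)/def2-SVP in the gas phase. As for the height, the blind forecast of 53.0 kcal/mol for the barrier in electronic energy above the minimum at the reactant end of the path at B3LYP-D3(BJ)/def2-SVP in the gas phase came out 22.9 kcal/mol too low.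

Just beyond the top, the same three bonds are worth inspecting again, now with attention to what still holds C6 to C4 and O9 to C1: at 75% of the stretch of the path in which the bonds change the electronic energy at B3LYP-D3(BJ)/def2-SVP in the gas phase is 74.7 kcal/mol above the minimum at the reactant end of the path, with C6-O9 at 1.51 Å (bond order 0.77), C4-C6 at 1.75 Å (0.59), C1-O9 at 2.21 Å (0.14).

What remains is the sequence of the bond changes. For the two bonds that are given up, the calculation finds that along the path C1-O9 changes before C4-C6. For the new bond against the carbon-carbon bond, the blind forecast that C6-O9 would change before C4-C6 along the path has the numbers leaning in its favour: they put C6-O9 ahead, though not by enough on every measure for a firm call. On the shape of the path as a whole, the forecast that the path would run in two stages does not hold: the path runs in one stage.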